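`C/[C:1]([C:9]#N)=[CH:2]/[N:6](N)N`

Look at the ring of reacting atoms at the saddle point of this step: it has four atoms, C1, C2, N6 and C9. The reaction you are reading is `C/[C:1]([C:9]#N)=[CH:2]/[N:6](N)N>>C[C:1]#[CH:2].N#[C:9][N:6](N)N`. A carbon-nitrogen bond forms, a carbon-carbon bond breaks, a carbon-nitrogen bond breaks and a carbon-carbon double bond becomes a triple bond: this pattern the step shares with the other members of its class, steps that start from one molecule, all from a public data set, all recomputed at one level. In the steps of one class the same bonds change and the same ones share an atom; the members have at most 10 non-hydrogen atoms. What do you start from? One molecule, `C/[C:1]([C:9]#N)=[CH:2]/[N:6](N)N`, in which a double bond joins C1 and C2. C1 bears a methyl group and the cyano group, whose carbon is C9. C2 bears one hydrogen and N6. And what is on N6? Besides C2, it bears two amino groups. The double bond is drawn with C9 and N6 on the same side. Which bonds change? N6-C9 forms, between the nitrogen on C2 and the cyano carbon on C1. C1-C9 breaks, and N6-C2 breaks. C1-C2, a double bond in the reactant, becomes a triple bond. What do you end with? Two molecules: `[CH:2]#[C:1]C`, propyne, where C1 now bears the methyl group and C2 its hydrogen, and `N#[C:9][N:6](N)N`, where the new bond ties C9 to N6 and its two amino groups. In this class one molecule passes through the saddle point; its barriers here are measured from the minimum at the reactant end of the path, at B3LYP-D3(BJ)/def2-SVP, on that level's own geometries and harmonic frequencies, the gas ideal at 1 atm, 298.15 K. Zero-point energy, thermal enthalpy and entropy all change on the way up; the first two changes, and minus the temperature times the third, make the electronic barrier a free energy of activation. This step has an electronic barrier of 98.6 kcal/mol; in free energy it stands at 95.0 kcal/mol: a correction of -3.6 kcal/mol. 50 steps of the class are counted: their median correction is -2.6 kcal/mol, and four of five run from -4.0 kcal/mol to -1.3 kcal/mol; this step's correction lies inside that range. An estimate for a further step of the class: its electronic barrier with 2.6 kcal/mol taken off, give or take 1.4 kcal/mol; at least four counted steps in five bear that out. Applied here the rule yields 96.0 kcal/mol, the calculation 95.0 kcal/mol; that leaves 1.0 kcal/mol, which is inside the margin.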